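What barrier does the step `C[C@H:4]([O:1][CH:3]=[CH2:8])[C:9]#[C:5]Oc1ccccc1>>C[CH:4]=[C:9]=[C:5](Oc1ccccc1)[CH2:8][CH:3]=[O:1]` have, how long are its two changing bonds at the transition state, and what does that transition state look like?

The forecaster could see the structures, the bonds that change, the level and the medium; it could see no number of the calculation. The drawing shows O1 joined to the alkene carbon C3 and to C4. C4 carries a methyl group and the alkyne carbon C9, and the far alkyne carbon C5 carries the phenoxy group. C8, the terminal carbon of the alkene, is the atom that bonds to C5, while O1-C4 breaks. As drawn, C3-O1 rises to a double bond, C8-C3 drops to a single bond, C4-C9 rises to a double bond, and the triple bond C9-C5 becomes a double bond of the allene. At the transition state the reacting atoms form a ring of six atoms.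

As drawn, from left to right, this step is a propargyl Claisen-type [3,3]-sigmatropic rearrangement to an allene.

In the computed transition state, the group on the carbon losing its bond to oxygen is pseudo-equatorial: seen along the breaking bond, it lies farther than that carbon's hydrogen from the carbon beyond the oxygen; the pseudo-axial arrangement was not computed, so this barrier is that of the pseudo-equatorial arrangement alone and is not shown to be the reaction's lowest.

The forecaster reasoned that the methyl group should ease the barrier by stabilising partial positive charge on C4. The forecaster expected the aryloxy group to make C5 a reasonable partner for C8. The forecaster argued that the linear alkyne must bend and that this should make the shift harder. The forecaster judged that the two donor groups should offset this cost. From this balance a single figure for the barrier was expected. For the geometry, the forecaster expected O1-C4 to be clearly stretched at the transition state. C8-C5 should still be long there, somewhat beyond the stretched bond. The forecaster reasoned that a clearly exothermic step should have no late transition state. The forecaster concluded that both bonds should stand roughly midway between their end values, which would make the transition state central.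

Now the energy: barriers are counted from the minimum at the reactant end of the path; unless something else is named they are given in electronic energy, in the gas phase, at ωB97M-V/def2-TZVP//B3LYP-D3(BJ)/def2-SVP. The calculation gives a barrier of 26.4 kcal/mol in electronic energy above the minimum at the reactant end of the path at ωB97M-V/def2-TZVP//B3LYP-D3(BJ)/def2-SVP in the gas phase. The blind forecast of 27.0 kcal/mol for the barrier in electronic energy above the minimum at the reactant end of the path at ωB97M-V/def2-TZVP//B3LYP-D3(BJ)/def2-SVP in the gas phase lies 0.6 kcal/mol over the calculated value and counts as a hit.

The geometry comes next, starting from the new carbon-carbon bond. Its final value is C8-C5 at 1.51 Å at the product end of the path, and the optimised saddle point has C8-C5 at 2.18 Å at the transition state. The forecast of 2.22 Å for C8-C5 is 0.04 Å longer than the calculated value and counts as a hit.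

On the oxygen side, the structures have O1-C4 at 1.43 Å at the reactant end of the path and O1-C4 at 1.77 Å at the transition state. The forecast of 1.98 Å for O1-C4 is 0.21 Å longer than the calculated value.

The motion across the saddle point is a mode with a single imaginary frequency of 525i cm-1. C8-C5 makes up 47% of the stretching of the two forming and breaking bonds in the imaginary mode, and O1-C4 makes up 53% of the stretching of the two forming and breaking bonds in the imaginary mode. Along the path the bonds change in one stage.

That leaves the look of the transition state, and for it bond orders are Wiberg bond orders in the IAO basis and charges are IAO charges, at B3LYP-D3(BJ)/def2-SVP. The ring at the saddle point carries a bond order of 0.31 for C8-C5 at the transition state and a bond order of 0.53 for O1-C4. Around the rest of the ring stand a bond order of 1.33 for C3-O1, a bond order of 1.53 for C8-C3 and a bond order of 1.31 for C4-C9, and the alkyne end has a bond order of 2.29 for C9-C5. Measured against the two ends of the path, C8-C5 stands at 32% of its change in bond order, and O1-C4 stands at 42% of its change in bond order. The two forming and breaking bonds have made 37% of their change in bond order on average. The blind forecast that the transition state would be central does not hold: the saddle point is early.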